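Here is today's step on the board: `C[C:5](=[CH2:4])[C:2](F)=[CH2:8].c1cc(C[CH:3]=[O:9])ccn1>>C[C:5]1=[C:2](F)[CH2:8][O:9][C@@H:3](Cc2ccncc2)[CH2:4]1`. The forecaster thought that this diene would lack strong activation. The step drawn here, read from left to right, is a hetero-Diels-Alder reaction of a diene with a heterodienophile. Partner A is `[CH2:4]=[C:5](C)[C:2](=[CH2:8])F`, which bears C2, C4, C5 and C8, and partner B is `[O:9]=[CH:3]Cc1ccncc1`, which bears C3 and O9.

Take a moment with the labels. C5 carries the methyl group and C2 carries the fluorine, while C4 and C8 are the two methylene ends. C3 is the aldehyde carbon, O9 is its oxygen, and a pyridylmethyl group hangs on C3. In the drawing, C4-C3 and C8-O9 form. C4-C5, C2-C8 and C3-O9 each drop to a single bond, and C5-C2 rises to a double bond. The product holds a six-membered ring with one oxygen in it.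

What can you say with only these drawings in hand? The forecaster reasoned that the methyl group on C5 would be a mild donor. It thought that the fluorine on C2 would pull electron density inductively and push back weakly through its lone pairs. The aldehyde should behave as a plain carbonyl, and the pyridylmethyl group should stay a spectator. What about help from outside? The forecaster reasoned that the step would get no aid from a Lewis acid or from a strong push-pull pairing. It reasoned that joining two molecules would add an entropic penalty to a count from separated molecules. The forecaster judged the barrier from these two points.

And the two new bonds? The forecaster reasoned that C4 would be the more nucleophilic end of the diene and that it would reach the electrophilic carbonyl carbon C3. C4-C3 should therefore be the shorter of the two at the transition state. The forecaster argued that the oxygen lone pair would have to swing onto the fluorine-flanked end at C8. C8-O9 was thought to stay the longer bond for that reason. And the look of the saddle point? One bond should be advanced while the other should be only beginning, and the forecaster concluded that the transition state would be central.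

Now open the calculation and take these questions one at a time. Begin with the height of the step. Unless something else is named, barriers are counted from the separated molecules and given in free energy (harmonic, 1 atm), in the gas phase, at ωB97M-V/def2-TZVP//B3LYP-D3(BJ)/def2-SVP. How high is it, then? The climb comes out as a 40.9 kcal/mol barrier in free energy (harmonic, 1 atm) above the separated molecules at ωB97M-V/def2-TZVP//B3LYP-D3(BJ)/def2-SVP in the gas phase. The blind forecast of 30.0 kcal/mol for the barrier in free energy (harmonic, 1 atm) above the separated molecules at ωB97M-V/def2-TZVP//B3LYP-D3(BJ)/def2-SVP in the gas phase lies 10.9 kcal/mol under the calculated value. And the whole step, from the two molecules to the ring? Its balance is a -9.0 kcal/mol reaction energy in free energy (harmonic, 1 atm) between the separate, relaxed molecules of the two sides at ωB97M-V/def2-TZVP//B3LYP-D3(BJ)/def2-SVP in the gas phase.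

Now step inside the saddle point, where the reacting atoms form a ring of six atoms on the exo path. Take the new carbon-carbon bond. The path closes with a C4-C3 distance of 1.53 Å at the product end of the path, and the optimised saddle point has a C4-C3 distance of 1.98 Å at the transition state. The forecast of 2.10 Å for C4-C3 is 0.12 Å longer than the calculated value and counts as a hit. What about the carbon-oxygen bond? Here the path closes with a C8-O9 distance of 1.41 Å at the product end of the path, and the saddle point has a C8-O9 distance of 2.10 Å at the transition state. For this second distance, the forecast of 2.45 Å for C8-O9 is 0.35 Å longer than the calculated value.

Next, look at the frontier orbitals of the two molecules. Partner A has the HOMO of partner A at -6.6 eV at B3LYP-D3(BJ)/def2-SVP and the LUMO of partner A at -1.0 eV at B3LYP-D3(BJ)/def2-SVP. Partner B has the HOMO of partner B at -6.9 eV at B3LYP-D3(BJ)/def2-SVP and the LUMO of partner B at -1.1 eV at B3LYP-D3(BJ)/def2-SVP. Set those levels crosswise and you get the two gaps: the gap from the HOMO of partner A to the LUMO of partner B at B3LYP-D3(BJ)/def2-SVP, 5.5 eV, is smaller than the gap from the HOMO of partner B to the LUMO of partner A at B3LYP-D3(BJ)/def2-SVP, 6.0 eV.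

Now you need a second yardstick for the saddle point. The charges are IAO charges and the bond orders are of Wiberg's kind, in the IAO basis, at B3LYP-D3(BJ)/def2-SVP. Which way does charge move between the molecules? Partner A has given up 0.24 e of charge at the transition state, and partner B has taken up 0.24 e of charge at the transition state. Look at the oxygen, atom by atom: you have O9 with a charge of -0.37 e at the reactant end of the path, and then O9 with a charge of -0.46 e at the transition state. At the methylene end that meets it, you have C8 with a charge of -0.33 e at the reactant end of the path, and then C8 with a charge of -0.17 e at the transition state.

How far have the bonds come at the saddle point? The bond order of C4-C3 at the transition state, 0.51, is larger than that of C8-O9, 0.32. Inside the old diene frame you find a bond order of 1.33 for C5-C2 at the transition state, a bond order of 1.36 for C4-C5 and a bond order of 1.47 for C2-C8. The carbonyl shows a bond order of 1.43 for C3-O9. Put the new bonds on a scale from reactants to product. C4-C3 stands at 51% of its change in bond order, and C8-O9 stands at 33% of its change in bond order. On average the two forming bonds stand at 42% of their change in bond order. At the transition state, C4-C3 is further along than C8-O9. So what does the saddle point look like? The blind forecast that the transition state would be central holds: the saddle point is central.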